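Let us start with what the forecaster could see, and what not. On the board are two drawn molecules, the list of bonds that change, and the question; no number of the calculation was in view. To fix the names, partner A is `[O-:2][N+:4]#[C:1]c1ccccc1Cl`, which bears C1, O2 and N4, and partner B is `C[C:8]1=[CH:6]C1`, which bears C6 and C8. Partner A carries an oxygen with a formal negative charge, a nitrogen with a formal positive charge, and a carbon, C1, that is tied to a phenyl ring with a chlorine next to the point of attachment. Partner B is a ring of three carbons with one double bond, C6-C8; C8 bears a methyl group and C6 bears a hydrogen. In the product, `C[C@@:8]12C[C@@H:6]1[C:1](c1ccccc1Cl)=[N:4][O:2]2`, C1-C6 is a new bond and O2-C8 is a new bond, so a ring of five atoms is closed onto the small ring.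

Now the reasoning from the structures alone. The forecaster reasoned that the small ring of partner B would relax as its two alkene carbons go toward tetrahedral geometry. It thought that part of this relief should be felt already at the saddle point. From that one would expect a barrier below that of an ordinary alkene, and one would expect an early transition state with both new bonds still long. The forecaster pictured C1 pairing with the hydrogen-bearing C6, while the oxygen would go to C8. It reasoned that the methyl group should steady some positive character on C8. The forecaster assumed that the chlorinated phenyl group would neither help nor hinder. It expected the carbon-carbon contact to be the shorter of the two at the saddle point, and it guessed a length for each.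

We turn to the optimised saddle point, where the five reacting atoms form a ring, and the path runs in one stage. We take the geometry bond by bond. The carbon-carbon contact comes out with C1-C6 at 2.27 Å at the transition state, against C1-C6 at 1.49 Å at the product end of the path. The blind forecast of 2.25 Å for C1-C6 at the transition state came out 0.02 Å too short, which counts as a hit. The carbon-oxygen contact has O2-C8 at 2.44 Å, to be set beside O2-C8 at 1.42 Å at the product end of the path. On that second distance, the blind forecast of 2.45 Å for O2-C8 at the transition state came out 0.01 Å too long, which counts as a hit.

How far have the bonds come? A word on definitions before we answer: the charges are IAO charges and the bond orders are of Wiberg's kind, in the IAO basis, at B3LYP-D3(BJ)/def2-SVP. In those terms, the bond order of C1-C6 at the transition state, 0.24, is larger than that of O2-C8, 0.16. Averaged over the pair, the two forming bonds have made 20% of their change in bond order on average at the transition state. The bonds already present have moved as well: the structure shows a C6-C8 bond order of 1.65 and a C1-N4 bond order of 2.09. As to where the saddle point lies along the path, the blind forecast that the transition state would be early holds: the saddle point is early.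

What does it cost to reach this geometry? We need a convention for the energies: barriers are counted from the complex of the two partners; unless something else is named they are given in electronic energy, in the gas phase, at ωB97M-V/def2-TZVP//B3LYP-D3(BJ)/def2-SVP. Splitting the saddle point into its two fragments, the electronic distortion energy of partner A at B3LYP-D3(BJ)/def2-SVP in the gas phase, 13.8 kcal/mol, is larger than that of partner B, 4.6 kcal/mol. Against that stands an electronic interaction energy of -12.4 kcal/mol between the two distorted partners at the transition state at B3LYP-D3(BJ)/def2-SVP in the gas phase. At the far end of the path the calculation finds a -67.2 kcal/mol reaction energy in electronic energy between the minima at the two ends of the path at ωB97M-V/def2-TZVP//B3LYP-D3(BJ)/def2-SVP in the gas phase. The functional matters for the height of the climb; one alternative yields a 16.8 kcal/mol barrier in electronic energy above the complex of the two partners at ωB97X-D/def2-TZVP//B3LYP-D3(BJ)/def2-SVP in the gas phase. Our reference value is a 14.8 kcal/mol barrier in electronic energy above the complex of the two partners at ωB97M-V/def2-TZVP//B3LYP-D3(BJ)/def2-SVP in the gas phase. The blind forecast of 6.5 kcal/mol for the barrier in electronic energy above the complex of the two partners at ωB97M-V/def2-TZVP//B3LYP-D3(BJ)/def2-SVP in the gas phase came out 8.3 kcal/mol too low.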